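On the page the reaction reads `O=C1OCC2=C[C@H](CC[C@]21O)OC(/[CH:9]=[CH:2]/C=C/C)=O.[CH:8]1=[CH:7]C[CH:3]=[CH:5]1.FC(c1cc(cc(c1)C(F)(F)F)NC(Nc1cc(C(F)(F)F)cc(C(F)(F)F)c1)=S)(F)F>>O[C@]12C(OCC1=C[C@H](CC2)OC([C@H:9]1[C@@H:2]([C@H:7]2C[C@@H:3]1[CH:5]=[CH:8]2)/C=C/C)=O)=O.c1c(C(F)(F)F)cc(NC(Nc2cc(cc(C(F)(F)F)c2)C(F)(F)F)=S)cc1C(F)(F)F`. Read left to right, the step is a Diels-Alder reaction of an unsaturated carbonyl compound with a thiourea beside it.

Take the drawn partners in turn. The substrate carries a chain of two carbon-carbon double bonds on its ester carbonyl. C2-C9 is the double bond beside that carbonyl; the ester group stands on C9 and a propenyl group stands on C2. The cyclopentadiene is a ring of five carbons. Its two double bonds are C7-C8 and C5-C3, joined through C8-C5. In the product two new bonds form, C2-C7 and C9-C3. C2-C9 becomes single, as do C7-C8 and C5-C3, and C8-C5 becomes a double bond. The propenyl double bond is drawn the same on both sides, and so is the diaryl thiourea.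

The forecaster was shown the structures, the changing bonds, the method and what was asked, but no number. The forecaster reasoned that the thiourea should bind the ester carbonyl oxygen through its two acidic nitrogen-hydrogen groups. It expected this to draw electron density out of the alkene and to lower the barrier. The forecaster judged that an ester alone would not activate the alkene strongly. It expected the conjugation with the propenyl group to be partly lost at the transition state, which should cost energy. The forecaster concluded that the barrier would be typical of a very reactive diene with an activated but not strongly electrophilic alkene.

For the forming bonds, the forecaster reasoned that conjugation to the bound carbonyl would make C2 the electrophilic end. It expected C2-C7 to be the shorter forming bond at the transition state. The forecaster expected C9-C3 to stay longer since C9 would carry the ester group. The propenyl group should temper that gap without removing it.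

Now for the calculation. Behind both energies and geometries stands OrbMol v2, a neural network potential. The potential approximates ωB97M-V/def2-TZVPD. Energies and geometries both carry a correction from a small network taught on related steps at the potential's target DFT level. The measure is gas-phase electronic energy, from the minimum on the reactant side; in that minimum the molecules form one complex.

The climb for this step comes out as a 21.0 kcal/mol barrier. The blind guess of 16.0 kcal/mol for the barrier ended up 5.0 kcal/mol too low. On the energy balance of the step, the computation shows a reaction energy that comes to -21.9 kcal/mol from start to end of the path, where the products remain together as one complex. One arrangement and conformer of the partners was followed, and a lower one is not ruled out.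

Next come the bonds of the two partners that were double or single as drawn. GFN2-xTB provided the Wiberg bond orders. On the alkene side the transition state shows a C2-C9 bond order of 1.37 in the transition state. In the diene part the computed structure has a C7-C8 bond order of 1.41, a C8-C5 bond order of 1.41 and a C5-C3 bond order of 1.48.

Now the new bonds. In the product C2-C7 stands at a C2-C7 distance of 1.56 Å at the product end of the path. The transition state shows a C2-C7 bond order of 0.38 at the saddle and a C2-C7 distance of 2.09 Å at the saddle. The forecast of 2.12 Å for C2-C7 came out 0.03 Å too long.

The other new bond gets the same two looks. In the product C9-C3 comes to a C9-C3 distance of 1.57 Å in the path's last minimum. The transition state shows a C9-C3 bond order of 0.26 at the saddle and a C9-C3 distance of 2.31 Å in the transition state. The forecast of 2.50 Å for C9-C3 lay 0.19 Å too long. The drawing leaves out a hydrogen bond from a hydrogen on nitrogen of the diaryl thiourea to a carbonyl oxygen (two bonds from C9), present at all three points. Not drawn is a hydrogen bond at all three points, from another hydrogen on nitrogen of the diaryl thiourea to a carbonyl oxygen (two bonds from C9). The carbonyl group on the alkene lies away from the diene (exo), and the other approach is not told here.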